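As drawn in `CC(=O)[N:9]=[S@@:1](C#N)[CH2:6][C:3](C)=[CH2:4]>>CC(=O)[N:9]([CH2:4][C:3](C)=[CH2:6])[S:1]C#N`, S1 carries a cyano group, N9 an acetyl group and C3 a methyl group. As drawn, from left to right, this step is a [2,3] rearrangement of an allyl sulfilimine to an N-allyl sulfenamide.

What is the molecule on the left? In `[CH2:4]=[C:3](C)[CH2:6][S@:1](C#N)=[N:9]C(C)=O`, a double bond joins sulfur to nitrogen, and S1 is also bonded to the methylene carbon C6, which bears two hydrogens. C6 is bonded to C3, and a double bond joins C3 to the terminal methylene carbon C4. S1 is drawn with a defined configuration on this side. The acetyl group holds nitrogen through its carbonyl carbon.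

What is the molecule on the right? In `[CH2:6]=[C:3](C)[CH2:4][N:9]([S:1]C#N)C(C)=O`, nitrogen has three single bonds, to the carbonyl carbon, to sulfur and to C4. S1 has two partners, nitrogen and the cyano carbon, and carries no stereo mark. C4 is now the methylene carbon bonded to nitrogen, and C6 is the terminal methylene carbon, joined to C3 by the double bond.

Which bonds are new and which are gone? C4-N9 forms and C6-S1 breaks. C3-C6 rises to a double bond, and C4-C3 drops to a single bond. C4 and C6 are the two ends of the three-carbon allyl unit, with C3 at its centre: sulfur holds one end on the left, nitrogen the other end on the right.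

Each reaction energy is taken between the reactant and the product, each at its lowest located minimum; the geometries come from B3LYP-D3(BJ)/def2-SVP and stay the same at both levels; the comparison is of electronic energies in the gas phase.

The reaction energy of this step is -39.6 kcal/mol at B3LYP-D3(BJ)/def2-SVP, -31.9 kcal/mol at ωB97M-V/def2-TZVP; that is a shift of +7.7 kcal/mol.

Over 70 counted steps of this class, the median shift is +6.8 kcal/mol, with eight of ten between +5.8 kcal/mol and +8.2 kcal/mol; among those counted, this step lies inside that span.

As to a further step of the class, the class's rule gives that step's reaction energy at ωB97M-V/def2-TZVP as the one at B3LYP-D3(BJ)/def2-SVP plus 6.8 kcal/mol, give or take 1.4 kcal/mol (how far that span reaches from its median); the margin is on the shift between the two levels alone, not on how accurate either level is.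

Applied to this step, the rule turns -39.6 kcal/mol into -32.8 kcal/mol (plus 6.8 kcal/mol), against -31.9 kcal/mol at ωB97M-V/def2-TZVP, 0.9 kcal/mol away, inside the margin; without the median shift the two values lie 7.7 kcal/mol apart.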